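In `c1ccc([C:8]#[N+:9][CH2-:7])cc1.Fc1c(F)c(F)c([C:4]#[CH:6])c(F)c1F>>Fc1c(F)c(F)c([C:4]2=[CH:6][CH2:7][N:9]=[C:8]2c2ccccc2)c(F)c1F`, two bonds have to be made, C8-C4 and C7-C6, and no bond has to be broken outright.

The step drawn here, read from left to right, is a 1,3-dipolar cycloaddition of a nitrile ylide to an alkyne.

The ylide `[CH2-:7][N+:9]#[C:8]c1ccccc1` supplies a chain of three atoms, C8, N9 and C7, in that sequence. C7 is a methylene end: it bears two hydrogens and, as drawn, a formal negative charge. N9 is the central atom and bears a formal positive charge. It carries no substituent of its own. C8 stands at the other end of the chain, joined to N9 by a triple bond, and it bears a phenyl group and no hydrogen. The alkyne `[CH:6]#[C:4]c1c(F)c(F)c(F)c(F)c1F` supplies two atoms, C4 and C6, joined by a triple bond. C6 is the terminal carbon and bears one hydrogen. C4 bears a pentafluorophenyl group, a benzene ring with fluorine on each of its five remaining positions, and the two fluorines nearest the alkyne stand on the ring carbons next to the point of attachment.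

The drawing pairs the ends of the two molecules in one definite way. The phenyl-bearing C8 is joined to the pentafluorophenyl-bearing C4, and this new bond links the two carbons that carry aryl groups. The methylene carbon C7 is joined to the hydrogen-bearing C6, and this new bond links the two carbons that carry hydrogens. With both new bonds in place, a ring closes through C4, C6, C7, N9 and C8.

The product `Fc1c(F)c(F)c([C:4]2=[CH:6][CH2:7][N:9]=[C:8]2c2ccccc2)c(F)c1F` contains a five-membered ring with one nitrogen and four carbons, and it is drawn with no formal charges. In that ring, C4-C6 is drawn as a double bond, where the alkyne has a triple bond. C8 and N9 are now joined by a double bond, where the ylide has a triple bond. C7 has become a ring methylene between C6 and N9, still with its two hydrogens. C6 keeps its hydrogen, and the phenyl group on C8 and the pentafluorophenyl group on C4 stand on neighbouring ring carbons.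

Energies are electronic, at B3LYP-D3(BJ)/def2-SVP in the gas phase, counted from the complex of the two partners; how far a bond has come means the share made of its change in Wiberg bond order between the path's two ends.

The barrier comes to 10.4 kcal/mol, the reaction energy to -80.6 kcal/mol.

The saddle point in numbers: C8-C4 2.64 Å (bond order 0.11) and C7-C6 2.35 Å (bond order 0.26).

On the mean the two forming bonds have come 18% of their way at the saddle point; the 207 steps of its class computed alike show a median of 19%, eight of ten between 16% and 20%: this step lies inside that span.

Up to a reaction energy of -86.8 kcal/mol, their median, these steps make up the more downhill half, with saddle points at a median of 18%; the other half at 19%: within a point of each other: in this class the two halves do not part; this step is of the less downhill half.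

The 167 classes computed alike, cut in three by their median reaction energies: in the most downhill third (-107.9 kcal/mol to -35.0 kcal/mol) the classes' saddle points lie at a median of 26%, in the middle third at 39%, in the third at the uphill end (-7.8 kcal/mol to +38.4 kcal/mol) at 51%; this step's class, at -86.8 kcal/mol, is of the first third; for related steps textbooks know this direction, the more downhill the earlier the saddle point, as the Hammond postulate.

Within 3 points of the median of this step's class: there lie eight of ten or more of its steps, and so much a next step of the class has to allow for. This step's reaction energy is better taken from ωB97M-V/def2-TZVP, which on the same geometries gives -87.7 kcal/mol. At ωB97M-V/def2-TZVP the median reaction energy for this step's class would be about -92 kcal/mol in place of -86.8 kcal/mol.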